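`c1nc2-c(n1)n[c:8]([nH]c2Sc1c(cccc1)C)[Cl:7].C1[NH:3]CCC1`

Two bonds carry this step, C8-N3 and C8-Cl7, and the drawn reaction holds both: `c1nc2-c(n1)n[c:8]([nH]c2Sc1c(cccc1)C)[Cl:7].C1[NH:3]CCC1>>[c:8]1([nH]c(Sc2ccccc2C)c2ncnc-2n1)[NH+:3]1CCCC1.[Cl-:7]`. In the substrate C8 is a ring carbon between two ring nitrogens, one of them bearing hydrogen, and it carries Cl7. In the pyrrolidine N3 is the ring nitrogen, with one hydrogen. Between the two sides C8-N3 forms and C8-Cl7 breaks. The product has N3 on C8 with a positive formal charge, and chloride is the second product. In kind, the step is an attack of a neutral amine on a chlorine-bearing heteroaryl carbon.

A chemist wants one barrier for a step like this, and one saddle point offers several numbers. Which kind of energy stands behind a number? Which zero is it counted from? How far apart do these choices lie for this substrate and this amine?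

To fix the terms, gas-phase electronic energy is meant, measured from the separate molecules, unless said otherwise. The geometries and energies were taken from OrbMol v2, which is a neural network potential. The saddle point carries a 10.0 kcal/mol barrier, in electronic energy, above the separate molecules. One starting conformer underlies the barrier.

Next comes the kind of energy. The treatment of low modes after Grimme gives each vibration an entropy between that of a harmonic oscillator and that of a free rotor, closer to the rotor the softer the vibration, while zero-point energy and enthalpy stay harmonic. The barrier from the separated molecules grows by 16.6 kcal/mol as free energy (1 atm, 298 K, Grimme's treatment of low modes) takes the place of electronic energy. The step then stands at a 26.6 kcal/mol barrier, in free energy, above the separated molecules.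

The zero is the other question. The second zero is the minimum that the substrate and the pyrrolidine form with each other. From the complex of both partners the electronic barrier is 9.8 kcal/mol higher than from the isolated molecules. The same saddle point then carries a 19.8 kcal/mol barrier, in electronic energy, above the complex of both partners. Its counterpart is a 21.7 kcal/mol barrier, in free energy, above the two partners' complex.

This step shows a -19.5 kcal/mol reaction energy, in electronic energy, from start to end of the path, with the products together as an ion pair (counted from the reactants' complex, not from the separated molecules). The potential approximates ωB97M-V with def2-TZVPD. To agree with DFT on like steps, the energy of the saddle point was lowered by three tenths of a kcal/mol.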